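Which bonds have to be made and broken to get from the left side to the right side of `COC(OC)[C:4]1=[CH:9][CH2:7][C:1](=O)[O:5][CH2:2]1>>COC(OC)[C:4]([CH:9]=[CH2:7])=[CH2:2].O=[C:1]=[O:5]`?

C7-C1 and C2-O5 are the two that break, and no new bond forms between atoms that start apart. The step drawn here, read from left to right, is a retro-hetero-Diels-Alder loss of carbon dioxide from a 3,6-dihydro-2-pyranone to a diene. The reactant is a six-membered ring whose members run C4, C9, C7, C1, O5, C2 and back to C4. C4 and C9 share the one carbon-carbon double bond of the ring. C4 carries a dimethoxymethyl group, a carbon with two methoxy groups and one hydrogen, and C9 carries one hydrogen. C7 and C2 are methylene carbons. C1 is the carbonyl carbon of the ester group, with O5 as its ring oxygen. The right side holds two molecules. C9-C4 drops to a single bond, while C7-C9 and C4-C2 each rise to a double bond, which gives the diene with C2 and C7 as its methylene ends and the dimethoxymethyl group on C4. O5-C1 rises to a double bond, and C1 with its two oxygens leaves as carbon dioxide.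

The level is B3LYP-D3(BJ)/def2-SVP throughout, and the kind of energy is electronic; every barrier is taken from the reactant at its lowest located minimum; a solvent model enters by single points alone, on the geometries optimised in the gas phase. For this step the calculation gives a barrier of 39.1 kcal/mol in the gas phase and of 38.1 kcal/mol in a conductor-like polarizable continuum model of acetonitrile; the shift with the change of medium is -1.0 kcal/mol. Across the 493 steps counted in this class, the median of the shifts is -2.4 kcal/mol, and -4.2 kcal/mol to -0.8 kcal/mol is the span of eight in ten; this step belongs to those counted and lies within that span. As for a further step of this class, its barrier in the gas phase less 2.4 kcal/mol stands for the one in the conductor-like model of acetonitrile, in most cases within 1.8 kcal/mol, the farthest that the span runs from its median; such a margin leaves the continuum model's own error aside; with 1.8 kcal/mol of margin on 2.4 kcal/mol, eight cases of ten share the sign of the shift, while its size runs from -4.2 kcal/mol to -0.8 kcal/mol. This step's barrier by the rule is 39.1 kcal/mol less 2.4 kcal/mol, which is 36.7 kcal/mol, beside 38.1 kcal/mol computed in the conductor-like model of acetonitrile, a distance of 1.4 kcal/mol, inside the margin; the barrier in the gas phase, left as it is, lies 1.0 kcal/mol from the value computed in the conductor-like model of acetonitrile: nearer than the rule's estimate.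

How often such an estimate holds was counted on some computed cases of the class; for further cases it may hold less often.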